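Take the structures as drawn, and start with what sits on each reacting atom: `C/[CH:1]=[N:7]\[C:3](C)=[CH:2]/C>>C[CH:1]1[N:7]=[C:3](C)[CH:2]1C`. C1 carries a methyl group and one hydrogen. C2 also carries a methyl group and one hydrogen. C3 carries a methyl group and no hydrogen. And N7? It carries no group at all, only its two neighbours, C1 and C3.

Now read across the arrow. What has changed on the right? C1 and C2 are joined, and the open chain has become a ring of four atoms: C1, N7, C3 and C2. The new bond is C1-C2, so C1-C2 forms. C3-C2 drops to a single bond. C3-N7 rises to a double bond. C1-N7 drops to a single bond.

Between the two ends lies a saddle point, and there the reacting atoms form a ring of four atoms. Where do its coordinates come from? The saddle point and the minima on both sides were optimised at B3LYP-D3(BJ)/def2-SVP, and every other level you meet today is a single point on those geometries. Two questions are open for you. How high is the barrier at each level? And how far does each number differ from the one at the geometry's own level?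

Let us settle the convention: barriers are counted from the minimum at the reactant end of the path; unless something else is named they are given in electronic energy, in the gas phase, at B3LYP-D3(BJ)/def2-SVP. The geometry's own level gives a barrier of 48.3 kcal/mol in electronic energy above the minimum at the reactant end of the path at B3LYP-D3(BJ)/def2-SVP in the gas phase. Keep the basis set, leave out the dispersion term, and those same geometries give a barrier of 48.1 kcal/mol in electronic energy above the minimum at the reactant end of the path at B3LYP/def2-SVP//B3LYP-D3(BJ)/def2-SVP in the gas phase. The next level brings a new name and a new basis set, with a barrier of 50.7 kcal/mol in electronic energy above the minimum at the reactant end of the path at M06-2X/def2-TZVP//B3LYP-D3(BJ)/def2-SVP in the gas phase. And the last one? The calculation has a barrier of 48.5 kcal/mol in electronic energy above the minimum at the reactant end of the path at ωB97M-V/def2-TZVP//B3LYP-D3(BJ)/def2-SVP in the gas phase.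

What about the product end of the path? The geometry's own level gives a reaction energy of 4.4 kcal/mol in electronic energy between the minima at the two ends of the path at B3LYP-D3(BJ)/def2-SVP in the gas phase. Next in the same order comes a reaction energy of 3.3 kcal/mol in electronic energy between the minima at the two ends of the path at B3LYP/def2-SVP//B3LYP-D3(BJ)/def2-SVP in the gas phase. The third entry is a reaction energy of 2.6 kcal/mol in electronic energy between the minima at the two ends of the path at M06-2X/def2-TZVP//B3LYP-D3(BJ)/def2-SVP in the gas phase. The fourth is a reaction energy of 0.1 kcal/mol in electronic energy between the minima at the two ends of the path at ωB97M-V/def2-TZVP//B3LYP-D3(BJ)/def2-SVP in the gas phase.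

Now return to the barrier and set each level beside the geometry's own, in that order. Start with the dispersion term: at B3LYP-D3(BJ)/def2-SVP, in electronic energy, the D3(BJ) dispersion term moves the barrier, counted from the minimum at the reactant end of the path, by 0.2 kcal/mol, which counts as about the same. Next, in electronic energy in the gas phase, the change from B3LYP-D3(BJ)/def2-SVP to M06-2X/def2-TZVP//B3LYP-D3(BJ)/def2-SVP raises the barrier, counted from the minimum at the reactant end of the path, by 2.4 kcal/mol. And for the last level, in electronic energy in the gas phase, the change from B3LYP-D3(BJ)/def2-SVP to ωB97M-V/def2-TZVP//B3LYP-D3(BJ)/def2-SVP moves the barrier, counted from the minimum at the reactant end of the path, by 0.3 kcal/mol, which counts as about the same.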